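`CC(=O)O[C:9]([CH:5]=[CH2:4])=[CH2:6].O=C[C:2](Br)=[CH2:3]`

On seeing the two structures, the forecaster thought of a cycloaddition in which the ends of a four-carbon diene unit would bond to the two alkene carbons of the other molecule. The acetoxy group stands on C9, next to C6. The forecaster reasoned that this oxygen substituent should make the diene a better nucleophile and should concentrate that character at C6. In the other molecule the bromine and the formyl group both stand on C2. The forecaster judged that both groups would pull electrons out of the alkene, and that the unsubstituted C3 would be the most electrophilic site.

What did this imply for the height of the climb? The forecaster argued that the pairing would be a mismatched one, since the best donor end would meet the less electrophilic C2 while the poorer end C4 would meet C3. It reasoned that the barrier should therefore stand above that of the matched pairing, yet should stay moderate because the alkene would be doubly activated.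

What did it imply for the geometry? The forecaster expected C4-C3 to be the shorter and more developed of the two new bonds, and it expected C6-C2 to be the longer one. It reasoned that both bonds would still be only partly developed, so that the transition state should be central.

Now the structures as drawn, and the names to be used for them: partner A is `[CH2:4]=[CH:5][C:9](=[CH2:6])OC(C)=O`, which bears C4, C5, C6 and C9, and partner B is `[CH2:3]=[C:2](Br)C=O`, which bears C2 and C3. The whole step is `CC(=O)O[C:9]([CH:5]=[CH2:4])=[CH2:6].O=C[C:2](Br)=[CH2:3]>>CC(=O)O[C:9]1=[CH:5][CH2:4][CH2:3][C@@:2](Br)(C=O)[CH2:6]1`. Two bonds form, C4-C3 and C6-C2, and they close a six-membered ring in the product. C5-C9 rises to a double bond. C4-C5, C9-C6 and C3-C2 each drop to a single bond. The reacting atoms form a ring of six atoms at the transition state, which is exo and has the formyl group s-cis to the C3-C2 double bond.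

How long is the bond to the unsubstituted carbon at the saddle point? The optimised structure has C4-C3 at 2.01 Å at the transition state. On this distance, the forecast of 2.15 Å for C4-C3 was 0.14 Å too long, which counts as a hit.

How long is the bond to the carbon that bears the bromine and the formyl group? Here the calculation finds C6-C2 at 2.61 Å. The forecast of 2.35 Å for C6-C2 was 0.26 Å too short. At the other end of the path stand C4-C3 at 1.53 Å at the product end of the path and C6-C2 at 1.53 Å.

How high is the barrier? A word on conventions comes in here: energies are given in electronic energy at ωB97X-D/def2-TZVP//B3LYP-D3(BJ)/def2-SVP in the gas phase, unless something else is named, and a barrier is counted from the separated molecules. At the level of the geometry alone, the climb comes out as a 9.2 kcal/mol barrier in electronic energy above the separated molecules at B3LYP-D3(BJ)/def2-SVP in the gas phase. That number can be taken apart into what each molecule pays and what the pair gets back: the 18.6 kcal/mol of electronic energy to distort partner A, the 10.8 kcal/mol of electronic energy to distort partner B and the electronic interaction energy of -20.2 kcal/mol between them add up to the barrier of 9.2 kcal/mol in electronic energy above the separated molecules at B3LYP-D3(BJ)/def2-SVP in the gas phase. The single-point energy on the same geometry gives a 17.4 kcal/mol barrier in electronic energy above the separated molecules at ωB97X-D/def2-TZVP//B3LYP-D3(BJ)/def2-SVP in the gas phase. As to this height, the blind forecast of 17.0 kcal/mol for the barrier in electronic energy above the separated molecules at ωB97X-D/def2-TZVP//B3LYP-D3(BJ)/def2-SVP in the gas phase was 0.4 kcal/mol too low, which counts as a hit. The product side is reached with a reaction energy in electronic energy between the separate, relaxed molecules of the two sides at ωB97X-D/def2-TZVP//B3LYP-D3(BJ)/def2-SVP in the gas phase that comes to -50.6 kcal/mol.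

How far have the bonds come at the saddle point? For what follows, the bond orders are of Wiberg's kind, in the IAO basis and the charges are IAO charges, at B3LYP-D3(BJ)/def2-SVP. The computed bond orders show C4-C3 with a bond order of 0.50 at the transition state and C6-C2 with a bond order of 0.20. Counted as progress, C4-C3 stands at 49% of its change in bond order, and C6-C2 stands at 20% of its change in bond order. Over the pair, the two forming bonds have made 34% of their change in bond order on average. Concerning the place of the saddle point on the path, the blind forecast that the transition state would be central does not hold: the transition state is early.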